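`c1ccc(C[n:5]2[n:7][n:6][c:4](-c3ccccc3)[n:8]2)cc1`

Two bonds have to be broken, C4-N6 and N5-N7, while C4-N8 and N7-N6, both already present, end up drawn as triple bonds, C4-N8 in the organic product and N7-N6 in dinitrogen. Written with labels on the reacting atoms, the whole reaction is `c1ccc(C[n:5]2[n:7][n:6][c:4](-c3ccccc3)[n:8]2)cc1>>c1ccc(C[N-:5][N+:8]#[C:4]c2ccccc2)cc1.[N:7]#[N:6]`. The reactant is the tetrazole `c1ccc(C[n:5]2[n:7][n:6][c:4](-c3ccccc3)[n:8]2)cc1`, a neutral molecule with a benzyl group and a phenyl group as its two substituents. Its ring has five atoms, four of them nitrogen and one carbon. Read around the ring from the nitrogen that bears the benzyl group, the atoms run N5, N7, N6, C4, N8 and back to N5. The benzyl group is attached to N5 through its methylene carbon, and the phenyl group is attached directly to C4, the one carbon of the ring. N8 carries no substituent and stands between C4 and N5; it is the one ring atom that keeps both of its ring neighbours. The adjacent atoms N7 and N6 leave as dinitrogen, `N#N`, which holds neither substituent. The three remaining ring atoms, C4, N8 and N5, make up the open chain of the nitrile imine `c1ccc(C[N-:5][N+:8]#[C:4]c2ccccc2)cc1`, drawn with a positive formal charge on N8 and a negative formal charge on N5. The phenyl group stays on C4 at one end of this chain, and the benzyl group stays on N5 at the other end, so each substituent keeps the atom that it had in the tetrazole. N8 is now the middle atom of the chain, and the ring is gone.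

For this reaction's class there is a card, counted over 39 reactions that we computed ourselves; as drawn, each is a loss of dinitrogen from a 2,5-disubstituted tetrazole to a nitrile imine, and each has a path that joins its two ends; all of them have an acceptor group, an alkyl group or a substituted alkyl group as their varied group; the card was counted without this reaction, of which the same holds. A barrier counts from the minimum at the reactant end of the path; all energies are electronic, at ωB97M-V/def2-TZVP//B3LYP-D3(BJ)/def2-SVP in the gas phase. The card's barriers have a median of 51.5 kcal/mol, which is the card's estimate for this reaction; eight of ten lie between 45.7 kcal/mol and 52.9 kcal/mol. As an estimate for a member left out, the median of the others has a mean absolute error of 2.3 kcal/mol; for 79% of the members it lies within two kcal/mol. Computed for this reaction itself, the barrier is 50.3 kcal/mol. Against the card's middle eight tenths this barrier lies inside the span. The estimate is 1.2 kcal/mol too high; this miss is smaller than the card's mean error, 2.3 kcal/mol. At the saddle point, for C4-N6 eight of ten of the card's reactions have 1.78 Å to 1.83 Å; their median, the estimate, is 1.81 Å, and the calculation gives 1.83 Å, 0.02 Å from it; for N5-N7 eight of ten of the card's reactions have 2.13 Å to 2.26 Å; their median, the estimate, is 2.16 Å, and the calculation gives 2.14 Å, 0.02 Å from it. By how far its bonds have changed, this is a late transition state.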